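`C[Si](C)(C)[C@H:2]1[CH:8]=[C:6](C(F)(F)F)[O:7]1`

What does swapping one group on C2, trimethylsilyl for 3-cyanophenyl, do to the barrier for opening this ring?

We put both reactions on the board, the trimethylsilyl member `C[Si](C)(C)[C@H:2]1[CH:8]=[C:6](C(F)(F)F)[O:7]1>>C[Si](C)(C)/[CH:2]=[CH:8]/[C:6](C(F)(F)F)=[O:7]` and the 3-cyanophenyl member `N#Cc1cccc([C@H:2]2[CH:8]=[C:6](C(F)(F)F)[O:7]2)c1>>N#Cc1cccc(/[CH:2]=[CH:8]/[C:6](C(F)(F)F)=[O:7])c1`.

Each reactant is a four-membered ring with one oxygen and one carbon-carbon double bond in it. The trifluoromethyl group stands on C6 in both drawings, and the group we vary stands on C2. Reading across the arrow, O7-C2 breaks, and that is the one bond drawn as breaking. C8-C2 rises to a double bond, O7-C6 rises to a double bond, and C6-C8 drops to a single bond. So the varied group sits directly on an atom that loses a bond, and it stays on that carbon in the open-chain ketone.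

Two questions go up on the board. Does the barrier respond to this swap, and in which direction? And what do the two transition states look like around the bond that breaks at the very carbon we changed?

We need a common footing for the energies. The level is ωB97M-V/def2-TZVP//B3LYP-D3(BJ)/def2-SVP in the gas phase and the energies are given in electronic energy, unless something else is named; a barrier is counted from the reactant at its lowest located minimum. With that agreed, we take the barrier. From the trimethylsilyl member to the 3-cyanophenyl member the barrier in electronic energy above the reactant at its lowest located minimum at ωB97M-V/def2-TZVP//B3LYP-D3(BJ)/def2-SVP in the gas phase goes down by 7.3 kcal/mol, from 28.3 kcal/mol to 21.0 kcal/mol.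

Now we look at each saddle point in turn. The bond to ask about is O7-C2, the one attached to the carbon carrying the group we changed. How long is it there? The optimised structures have O7-C2 at 2.02 Å at the transition state of the trimethylsilyl member and O7-C2 at 1.99 Å at the transition state of the 3-cyanophenyl member.

Length is one measure, and bond order is another. The bond orders are of Wiberg's kind, in the IAO basis, at B3LYP-D3(BJ)/def2-SVP. How far has O7-C2 travelled on its way from reactant to product by the time each structure reaches its saddle point? The share of its change in bond order that O7-C2 has made at the transition state of the trimethylsilyl member, 47%, and that at the transition state of the 3-cyanophenyl member, 49%, are about the same.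

And where on the path do the two saddle points stand? The transition state is central in both members.

Then we go on to the end of the step, the open-chain ketone on each side of the board. How do the two reaction energies compare? The reaction energy in electronic energy between the separate, relaxed molecules of the two sides at ωB97M-V/def2-TZVP//B3LYP-D3(BJ)/def2-SVP in the gas phase for the 3-cyanophenyl member, -26.7 kcal/mol, is lower than that for the trimethylsilyl member, -25.1 kcal/mol.

And the two barriers at the level of the geometry optimisation? The barrier in electronic energy above the reactant at its lowest located minimum at B3LYP-D3(BJ)/def2-SVP in the gas phase for the 3-cyanophenyl member, 16.9 kcal/mol, is lower than that for the trimethylsilyl member, 25.5 kcal/mol.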